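Look at one carbon of this reactant and ask what it carries: a nitrogen double-bonded to it and bearing a hydrogen, the carbonyl carbon of a primary amide, and a second nitrogen that bears a methyl group and an acetyl group. You have one molecule going to two, and the step as drawn is `[H]/N=[C:9](\[C:3](N)=O)[N:6](C)[C:1](C)=O>>C[N:6]=[C:9]=N.C[C:1](=O)[C:3](N)=O`. The bonds that change in this step: a carbon-carbon bond forms, a carbon-carbon bond breaks, a carbon-nitrogen bond breaks and a carbon-nitrogen single bond becomes a double bond; the members of its class, steps that start from one molecule, drawn from two public data sets and recomputed here, share this pattern. Membership goes by the changing bonds and by which of them share an atom, not by what else the molecule bears; the largest member has 10 non-hydrogen atoms.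

Which atoms do you watch? That carbon is C9, the amide carbon is C3, the nitrogen with the methyl and acetyl groups is N6, and the acetyl carbonyl carbon is C1. How are these four linked? They form an open chain, C3 to C9 to N6 to C1, and you will find no bond between its two ends in the reactant. What has to change? C3 must leave C9 and come to rest on C1: C9-C3 breaks, N6-C1 breaks, and C3-C1 forms as the new bond. At the saddle point the reacting atoms form a ring of four atoms. No atom in any of the three structures carries a formal charge.

What is new in the products? N6-C9 rises to a double bond, and C9 now carries two double bonds to nitrogen, which makes the smaller product a carbodiimide with a methyl group on N6. In the other product, the new C3-C1 bond joins a ketone carbonyl, with its methyl group on C1, directly to the amide carbonyl at C3.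

Electronic energies in the gas phase, barriers from the minimum at the reactant end of the path; both levels on geometries from B3LYP-D3(BJ)/def2-SVP. From B3LYP-D3(BJ)/def2-SVP to ωB97M-V/def2-TZVP this step's barrier goes from 76.2 kcal/mol to 79.4 kcal/mol: by +3.2 kcal/mol. In its class, 162 steps computed alike, the same change comes to +2.0 kcal/mol in the median and to between -2.4 kcal/mol and +4.5 kcal/mol in eight of ten: this step lies inside that span. The class moves by +2.0 kcal/mol in the median, by less than its allowance; on a single step the median may help or not; what carries over to a next step computed alike is the barrier at B3LYP-D3(BJ)/def2-SVP plus the class's median, with an allowance of 4.4 kcal/mol, as an estimate of the barrier at ωB97M-V/def2-TZVP: eight of ten or more of the counted steps lay inside. 3.2 kcal/mol is this step's miss with nothing added, 1.2 kcal/mol its miss with the median added (76.2 kcal/mol gives 78.2 kcal/mol, against 79.4 kcal/mol at ωB97M-V/def2-TZVP); the second is within the allowance. The 162 steps counted include this step.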